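Reaction as drawn, for later reference: `[H]/N=[C:3](/[N:6]=[CH:2]\C)[N:5](C)N>>C[CH:2]([N:6]=[C:3]=N)[N:5](C)N`. The steps of one class all share one pattern of changing bonds between the same elements; in this step a carbon-nitrogen bond forms, a carbon-nitrogen bond breaks, a carbon-nitrogen single bond becomes a double bond and a carbon-nitrogen double bond becomes a single bond; the members are steps that start from one molecule, taken from a public data set and computed anew. Of a structure only the changing bonds, and which of them have an atom in common, decide on membership; 10 non-hydrogen atoms is the largest member's size. Start with the groups on the reacting atoms. C3 carries three nitrogens: N5, N6 and an imine nitrogen that bears one hydrogen and is double-bonded to C3. N5 has three neighbours, namely C3, a methyl group and an amino group, so a hydrazine unit hangs on C3. N6 has two neighbours, C3 by a single bond and C2 by a double bond. C2 is an imine carbon with one hydrogen and a methyl group on it. Four atoms take part, and N5 is the one that changes partner: N5-C2 forms and N5-C3 breaks. C2-N6 drops to a single bond, and C3-N6 rises to a double bond. At the saddle point N5, C3, N6 and C2 form a ring of four atoms. New in the product is the hydrazine unit on C2, which now bears hydrogen, methyl, N5 and N6. Also new is the carbodiimide: C3 stands between N6 and the imine nitrogen with a double bond to each. The geometries come from B3LYP-D3(BJ)/def2-SVP; the barriers, electronic energies in the gas phase, count from the minimum at the reactant end of the path. At B3LYP-D3(BJ)/def2-SVP this step's barrier is 48.4 kcal/mol, at ωB97M-V/def2-TZVP 47.1 kcal/mol: a move by -1.3 kcal/mol. The 116 steps of its class computed alike show -1.3 kcal/mol in the median for that change, eight of ten between -3.4 kcal/mol and +0.4 kcal/mol: this step lies inside that span. The class's median move, -1.3 kcal/mol, is smaller than the allowance, so it is the allowance that counts; for a next step of this class computed alike, add the class's median to its barrier at B3LYP-D3(BJ)/def2-SVP and allow 2.1 kcal/mol either way for the barrier at ωB97M-V/def2-TZVP: of the steps counted, eight of ten or more bear that out. Left as it stands, this step's 48.4 kcal/mol at B3LYP-D3(BJ)/def2-SVP lies 1.3 kcal/mol from its barrier at ωB97M-V/def2-TZVP; adding the median gives 47.1 kcal/mol and leaves 0.0 kcal/mol: within the allowance. This step belongs to the 116 steps counted.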